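Question: for the rearrangement of `C/[C:3](C[C:4]([NH2:7])=O)=[N:8]\O` into `C[C@@]1(N)CC(=O)N1O`, how high is the barrier, how long are the two new bonds at the saddle point, and where between the two ends does the saddle point lie?

On seeing the structures, the forecaster thought of an amino group handed from one carbon to another within one molecule. As drawn, N7 is attached to the carbonyl carbon C4 in the reactant and to C3 in the product. C3-N7 forms, C4-N8 forms and C4-N7 breaks, while C3-N8 drops to a single bond. The labelled reaction is `C/[C:3](C[C:4](=O)[NH2:7])=[N:8]\O>>C[C@@:3]1([NH2:7])C[C:4](=O)[N:8]1O`. The product as drawn holds a ring of four atoms, in which N8 keeps its hydroxyl group and C3 carries both the methyl group and the amino group.

The forecaster reasoned that nothing in the molecule would help this exchange along. It thought that N7 would be a poor nucleophile because its lone pair is shared with the carbonyl group. It reasoned that C3 should be only weakly electrophilic, and that the hydroxyl group should take away some of the nucleophilicity of N8. The forecaster argued that the small ring and the lost double bond should make the product costly in energy. From that cost it expected a high barrier, one that should lie above those of ordinary polar additions. The forecaster inferred that the transition state would be late. It pictured both new bonds as already fairly short there, and it expected C4-N8 to be the shorter of the two because addition to the carbonyl carbon should be the more advanced part.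

Now the calculation, geometry before energy. The reacting atoms C3, N7, C4 and N8 form a ring of four atoms at the saddle point, which has a single imaginary frequency of 270i cm-1. The bond that carries the amino group to its new carbon comes out with a C3-N7 distance of 1.57 Å at the transition state, against a C3-N7 distance of 1.45 Å at the product end of the path. On this length, the blind forecast of 1.72 Å for C3-N7 at the transition state is 0.15 Å longer than the calculated value and counts as a hit. The ring-closing contact is found with a C4-N8 distance of 2.15 Å, and the finished lactam has a C4-N8 distance of 1.39 Å at the product end of the path. The blind forecast of 1.65 Å for C4-N8 at the transition state is 0.50 Å shorter than the calculated value. The two can be set side by side: C3-N7 at the transition state, 1.57 Å, is shorter than C4-N8, 2.15 Å. The blind forecast that C4-N8 would be the shorter and more advanced of the two does not hold. The departing bond starts from a C4-N7 distance of 1.35 Å at the reactant end of the path and shows a C4-N7 distance of 1.66 Å at the transition state.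

How far has each bond come in terms of bond order? A word on definitions: bond orders are Wiberg bond orders in the IAO basis and charges are IAO charges, at B3LYP-D3(BJ)/def2-SVP. By that count C3-N7 has made 80% of its change in bond order at the transition state, and C4-N8 has made 31% of its change in bond order. For the breaking bond, C4-N7 has made 48% of its change in bond order. Over all of them, the three forming and breaking bonds have made 53% of their change in bond order on average. Regarding the place of the saddle point between the two ends, the blind forecast that the transition state would be late does not hold: the transition state is central.

The energy remains. The convention is this: unless something else is named, an energy here is an electronic energy at ωB97M-V/def2-TZVP on geometries from B3LYP-D3(BJ)/def2-SVP in the gas phase, and a barrier is counted from the minimum at the reactant end of the path. Between the two minima the computed profile has a 19.9 kcal/mol reaction energy in electronic energy between the minima at the two ends of the path at ωB97M-V/def2-TZVP//B3LYP-D3(BJ)/def2-SVP in the gas phase. The climb to the saddle point is a barrier in electronic energy above the minimum at the reactant end of the path at ωB97M-V/def2-TZVP//B3LYP-D3(BJ)/def2-SVP in the gas phase that comes to 73.9 kcal/mol. For this last quantity, the blind forecast of 58.0 kcal/mol for the barrier in electronic energy above the minimum at the reactant end of the path at ωB97M-V/def2-TZVP//B3LYP-D3(BJ)/def2-SVP in the gas phase lies 15.9 kcal/mol under the calculated value.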